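The forecaster saw the structures, the bonds that change, the level and the medium, and it saw no number of the calculation. The reaction as drawn is `O=[C:3]1[CH:6]=[C:4](Oc2ccccc2)[C@H:7]1F>>O=[C:3]=[CH:6]/[C:4](Oc1ccccc1)=[CH:7]\F`. The step drawn here, read from left to right, is an electrocyclic ring opening of a cyclobutenone to a vinylketene. The four-membered ring of the reactant holds C3, the carbonyl carbon, then C6, then C4, which carries the phenoxy group, and C7, which carries the fluorine. C6 and C7 each bear one hydrogen. One bond breaks, C3-C7, and none forms. C3-C6 rises to a double bond and C4-C7 rises to a double bond, while C6-C4 drops to a single bond. Read along the chain, the product runs from the carbonyl oxygen through C3, C6 and C4 to C7, which bears the fluorine. The phenyl ring stands outside the list of changing bonds.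

The forecaster mistakenly pictured the fluorine on C7 rotating outward, away from the developing ketene; the drawn product has the fluorine cis to C6, so it rotates inward. The forecaster reasoned that the outward mode should be the favourable one for a group with lone pairs. Its filled orbitals should avoid the occupied terminus of the breaking bond and should mix with the empty end. On the premise of outward rotation, the path should therefore carry a lower barrier than the unsubstituted ring. The forecaster judged the phenoxy group on C4 to be a moderate donor on the migrating double bond. That group should raise the energy of the ring alkene (probably a mistake, since the alkene is stabilised as part of a vinylogous ester) and should stabilise the developing conjugated chain, and on the forecaster's view it would take a little more off the barrier. The forecaster reasoned from the parent cyclobutenone and subtracted a share for each group. The expected barrier would lie some way under the parent value. For the transition state the forecaster expected C3-C7 stretched beyond a single bond and short of severed. It expected the rotation to be partly accomplished, and it concluded that the transition state should be central.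

The calculation now takes over, along the path from the four-membered ring to the open chain. The ring bond that must go is the natural place to start. The optimised reactant has a C3-C7 distance of 1.57 Å at the reactant end of the path. The saddle point carries a single imaginary frequency of 541i cm-1 and has a C3-C7 distance of 2.15 Å at the transition state. The forecast of 2.15 Å for C3-C7 is exactly the calculated value and counts as a hit.

How high does that saddle point stand? The level is ωB97M-V/def2-TZVP//B3LYP-D3(BJ)/def2-SVP in the gas phase and the energies are given in electronic energy, unless something else is named; a barrier is counted from the minimum at the reactant end of the path. The climb comes out as a 35.3 kcal/mol barrier in electronic energy above the minimum at the reactant end of the path at ωB97M-V/def2-TZVP//B3LYP-D3(BJ)/def2-SVP in the gas phase. The blind forecast of 25.0 kcal/mol for the barrier in electronic energy above the minimum at the reactant end of the path at ωB97M-V/def2-TZVP//B3LYP-D3(BJ)/def2-SVP in the gas phase lies 10.3 kcal/mol under the calculated value. What separates the two ends of the path? The energy balance of the opening is a 4.1 kcal/mol reaction energy in electronic energy between the minima at the two ends of the path at ωB97M-V/def2-TZVP//B3LYP-D3(BJ)/def2-SVP in the gas phase.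

What happens to the electrons and the bonds at the saddle point? Bond orders are Wiberg bond orders in the IAO basis and charges are IAO charges, at B3LYP-D3(BJ)/def2-SVP. For the two termini of the breaking bond, the reactant shows C3 with a charge of 0.35 e at the reactant end of the path and C7 with a charge of 0.12 e. The transition state shows C3 with a charge of 0.40 e at the transition state and C7 with a charge of 0.02 e. The breaking bond itself has a C3-C7 bond order of 0.38, and C3-C7 stands at 60% of its change in bond order. The ketene side has a C3-C6 bond order of 1.36, the new alkene has a C4-C7 bond order of 1.26, and the old ring double bond has a C6-C4 bond order of 1.30. Along the path the bonds change in one stage. The blind forecast that the transition state would be central does not hold: this is a late transition state.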